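Which bonds have to be made and broken in `CCN=[C:1]=[N:6]CC.[O:4]=[CH:5][OH:8]>>CC/N=[C:1](/[NH:6]CC)[O:4][CH:5]=[O:8]`, and what stands at the reacting atoms on each side? Two bonds have to be made, N6-H8 and C1-O4, and one has to be broken, O8-H8. As drawn, from left to right, this step is an addition of a carboxylic acid to a carbodiimide over a ring of six, giving the O-acylisourea. On the reactant side stands `CCN=[C:1]=[N:6]CC`, a carbodiimide with an ethyl group on each nitrogen. C1 is its central carbon, and N6 is one of its two nitrogens. Next to it stands `[O:4]=[CH:5][OH:8]`, formic acid, in which C5 has a double bond to O4 and a single bond to O8, and H8 is the hydrogen on O8. C5 also bears a hydrogen of its own, which carries no label. No atom on either side has a formal charge. On the product side stands one molecule, `CC/N=[C:1](/[NH:6]CC)[O:4][CH:5]=[O:8]`. The new bond C1-O4 starts from the oxygen that was the carbonyl oxygen of the acid, and O4 now links C1 and C5. The new bond N6-H8 places on N6 the hydrogen that O8 has lost. N6-C1 drops to a single bond, and N6 is now an amine-type nitrogen bearing its ethyl group. O4-C5 drops to a single bond. C5-O8 rises to a double bond, and O8 is the carbonyl oxygen of the product. In this class two molecules become one; each reaction energy is the difference between the separate, relaxed molecules of the two sides: what the product side has, less what the reactant side has; energies, geometries and harmonic frequencies alike come from B3LYP-D3(BJ)/def2-SVP, gas phase; free energies are for ideal gases at 298.15 K, each species at 1 atm; the entropy term of a correction is minus that temperature times the change of entropy, so a loss of entropy gives it a plus sign. This step's reaction energy is -20.7 kcal/mol in electronic energy and -4.9 kcal/mol in free energy: a correction of +15.8 kcal/mol. By itself the entropy term is +13.6 kcal/mol: of two molecules' translation and rotation only one molecule's is left in the product; zero-point energy and thermal enthalpy make up the other +2.2 kcal/mol of the correction. Over 30,148 computed steps of every class in which two molecules become one (up to 28 non-hydrogen atoms), the correction has a median of +18.1 kcal/mol, and four in five lie between +16.0 kcal/mol and +19.8 kcal/mol; without a class to go by, the rule by the count of molecules gives the estimate: the electronic reaction energy plus 18.1 kcal/mol, with a margin of 2.1 kcal/mol. That count is mostly of cycloadditions, though, and a whole class of any kind can lie outside its margin, often at about 15 kcal/mol. +15.3 kcal/mol is the median correction of 71 counted steps of this one class; four in five of them lie from +14.6 kcal/mol to +16.4 kcal/mol; this step lies inside that range. With the class known, add 15.3 kcal/mol to a further step's electronic reaction energy to get the one in free energy, with a margin of 1.1 kcal/mol, and at least four in five of the counted corrections lie that near the median; the two margins come from how far the corrections scatter; the error of the level itself is in neither. For this step the estimate by the count of molecules is -2.6 kcal/mol, the computed value -4.9 kcal/mol: 2.3 kcal/mol away, outside the count's margin of 2.1 kcal/mol. With the class known, -20.7 kcal/mol plus 15.3 kcal/mol comes to -5.4 kcal/mol, which leaves 0.5 kcal/mol to the computed -4.9 kcal/mol, inside the class's margin of 1.1 kcal/mol; here the class's rule comes nearer.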